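Two reactions stand side by side, the first reaction, `C[C:6]1(C)NC(O)[CH:1]1[OH:9]>>C[CH:6](C)NC(O)[CH:1]=[O:9]`, and the second reaction, `C[C:12]1=[C:13](N)C[N:11](C)[C:5]1=[O:3]>>C[C:12](=[C:5]=[O:3])[C:13]1(N)C[N:11]1C`. Of the opening of the four-membered nitrogen ring to an open-chain aldehyde and the contraction of the five-membered lactam to a ketene on a three-membered ring, which has the higher barrier, and how wide is the gap between them from electronic energy through to free energy?

The reactant of the first reaction, `C[C:6]1(C)NC(O)[CH:1]1[OH:9]`, is a saturated four-membered ring built from three carbon atoms and one nitrogen atom. C6 bears two methyl groups and is bonded to the ring nitrogen, which carries one hydrogen. That nitrogen is bonded to a ring carbon bearing a hydroxyl group and one hydrogen, which puts nitrogen and oxygen on the same carbon. The ring carbon next along is C1, with a hydrogen of its own and a further hydroxyl group, and C1 is bonded to C6, which completes the ring. The oxygen of the hydroxyl group on C1 is O9, and the hydrogen on that oxygen is H9. In the step, O9-H9 breaks and C6-C1 breaks, while the new bond C6-H9 forms. C1-O9 rises to a double bond. H9 passes from O9 to C6, the carbon at the other end of the ring bond that breaks. The four atoms C6, C1, O9 and H9 form a ring of four atoms at the transition state. The product, `C[CH:6](C)NC(O)[CH:1]=[O:9]`, is an open chain. C6 bears two methyl groups, the nitrogen and the former H9, which amounts to an isopropyl group on nitrogen. C1 is now an aldehyde carbon, double-bonded to O9 and still carrying its hydrogen. The carbon with the remaining hydroxyl group stands between the nitrogen and the aldehyde carbon, with the same four neighbours it had in the ring. The nitrogen keeps its hydrogen and both its bonds to carbon. New at the end are an aldehyde group and a carbon-hydrogen bond at C6; gone are the ring and the hydroxyl group on C1.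

The reactant of the second reaction, `C[C:12]1=[C:13](N)C[N:11](C)[C:5]1=[O:3]`, is a five-membered ring of four carbon atoms and one nitrogen atom. N11 bears a methyl group and is bonded to the carbonyl carbon C5, which carries O3, and this amide link inside the ring makes the molecule a lactam. C5 is also bonded to C12, which bears a methyl group and is joined by a double bond to C13. C13 bears an amino group and is bonded to a methylene carbon, and that methylene carbon links back to N11. In the step, N11-C5 breaks and the new bond N11-C13 forms, which passes the nitrogen from the carbonyl carbon to the carbon with the amino group. C13-C12 drops to a single bond, and C5-C12 rises to a double bond. O3 is drawn with a double bond to C5 on both sides of the arrow. Four of the reacting atoms, N11, C13, C12 and C5, form a ring at the transition state, and O3 stands outside that ring. The product, `C[C:12](=[C:5]=[O:3])[C:13]1(N)C[N:11]1C`, holds a three-membered ring of N11, C13 and the methylene carbon, with the methyl group on N11 and the amino group on C13. Outside that ring, C13 is bonded to C12, and C12 bears its methyl group and a double bond to C5, which is double-bonded to O3 in a ketene. The lactam is gone; an aziridine ring and a ketene group stand in its place.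

Both drawings show one molecule rearranged into an isomer: the atoms left of the arrow are the atoms right of it. The first reactant holds five carbon atoms, one nitrogen and two oxygens; the second holds six carbon atoms, two nitrogens and one oxygen. Both reactants carry a ring with one nitrogen in it, and in both a bond between ring atoms breaks, a carbon-carbon bond in the first reaction and a carbon-nitrogen bond in the second. The ring is gone from the first product, while the second product still has a ring, three-membered in place of five-membered. Every bond between heavy atoms in the first reactant is single; the second reactant has a carbon-carbon double bond and a carbonyl group. A carbonyl group is new in the first product, whereas the carbonyl oxygen of the second reaction is there from start to end. Across the two drawings, in the first reaction a hydrogen is among the atoms whose bonds form or break, in the second reaction none is; both start from one molecule and end as one; the two are paired because their electronic barriers lie within 5.0 kcal/mol, their heavy atoms within three, they share no molecule and are not of one class.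

The level is ωB97M-V/def2-TZVP on geometries from B3LYP-D3(BJ)/def2-SVP in the gas phase throughout; each barrier is counted from the minimum at the reactant end of the path. A frequency calculation at B3LYP-D3(BJ)/def2-SVP gives the zero-point and thermal terms; the temperature is 298.15 K. The first reaction's barrier in kcal/mol: electronic energy 78.7; with zero-point energy 74.4; enthalpy 74.5; free energy (harmonic, 1 atm) 74.2; free energy (low modes after Grimme, 1 M) 74.2. For the second reaction, in kcal/mol: 73.9 in electronic energy, 71.6 with zero-point energy, 71.6 as an enthalpy, 71.8 as a free energy (harmonic, 1 atm), 71.6 as a free energy (low modes after Grimme, 1 M).

Counted off the drawings, the reactant of the first reaction holds eleven bonds to hydrogen: six in its two methyl groups, one on nitrogen, two on ring carbons and two on oxygen. The reactant of the second reaction holds ten: six in its two methyl groups, two on the methylene carbon and two on the amino nitrogen.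

From 1 atm to 1 M neither free-energy barrier moves: in each reaction one species becomes one saddle point. What is left of the last step once the standard state is set aside, 0.0 in the first reaction and -0.2 kcal/mol in the second, is the low modes' treatment after Grimme.

The first reaction's barrier is the higher in both: by 4.8 kcal/mol in electronic energy and by 2.6 kcal/mol in free energy (low modes after Grimme, 1 M), a gap narrower by 2.2 kcal/mol. Zero-point energy changes the first reaction's barrier less the second's by -2.0, the step to enthalpy by +0.1, the step to free energy by -0.5 and the last step by +0.2 kcal/mol: -2.2 kcal/mol in all, from +4.8 kcal/mol in electronic energy to +2.6 kcal/mol in free energy (low modes after Grimme, 1 M); a plus raises the first reaction's barrier against the second's. Of the four steps zero-point energy moves the gap most; in 74 of every 100 pairs of this kind (a hydrogen at the changing bonds in one reaction alone; both from one molecule to one) drawn as this one is, computed alike, in which one step leads at all, the same step leads. With zero-point energy the first reaction's barrier changes by -4.3 and the second reaction's by -2.3 kcal/mol: the lower step, by 2.0 kcal/mol, is the first reaction's.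

The bond O9-H9, which breaks, sits in the hydroxyl group on C1, at the ring carbon next to C6. Above 2,500 cm-1 the first reaction has eleven modes in the reactant and ten at the saddle point, the second ten and ten; in both the first count equals the number of bonds to hydrogen atoms; in the first reaction one bond to hydrogen breaks, O9-H9, and one such mode is missing at the saddle point; in the second reaction none breaks and none is missing. For the opened ring and the contracted lactam, the bonds to hydrogen stand apart from everything else: the modes above 2,500 cm-1 move the first reaction's barrier by -5.7 and the second's by +0.2 kcal/mol: the first reaction's part is the lower by 5.9 kcal/mol; all other modes together move the first's by +1.4 and the second's by -2.5 kcal/mol. Within the pair at hand, the opening ring beside the contracting lactam, the zero-point step is the lower where a hydrogen is among the atoms whose bonds form or break, as in 79 of 100 pairs of this kind; here every pair of the kind is counted, whichever step leads, and only the two zero-point steps are compared. The modes above 2,500 cm-1 are the stretches of the bonds to hydrogen; in the first reaction the hydrogen whose bond breaks has no such stretch at the saddle point, and that stretch's zero-point energy comes off the barrier; of the 5.9 kcal/mol that the modes above 2,500 cm-1 put between the two zero-point steps, all other modes together take back 3.9 kcal/mol.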